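Start with what sits at the reacting atoms in `[CH2:3]=[N+:5]=[N-:7].c1coc(C[C:8]#[CH:6])n1>>c1coc(C[C:8]2=[CH:6][CH2:3][N:5]=[N:7]2)n1`: C3 carries two hydrogens, C6 is the alkyne end with its one hydrogen, and C8 carries a methylene link to an oxazole ring. The step drawn here, read from left to right, is a 1,3-dipolar cycloaddition of a diazo compound to an alkyne. On the left stand two molecules. One is diazomethane, a chain of C3, N5 and N7 with a positive formal charge on N5 and a negative one on N7. The other is an oxazole whose ring carbon between oxygen and nitrogen holds a methylene group, and that group is joined to the triple bond C6-C8. On the right stands one molecule, with a five-membered ring of C3, C6, C8, N7 and N5 and no formal charges. Two new bonds close it: C3-C6 joins the diazo carbon to the alkyne end, and N7-C8 joins the end nitrogen to the alkyne carbon that holds the side chain. C3-N5 drops to a single bond, and C6-C8 drops to a double bond. The new ring has two double bonds as drawn, one between C6 and C8 and one between N5 and N7, and C3 is its one saturated atom. The oxazole ring stands outside it, attached at C8 through the methylene group. All energies are electronic energies in the gas phase; by reaction energy is meant the difference between the separate, relaxed molecules of the two sides; both levels are run on one set of geometries, from B3LYP-D3(BJ)/def2-SVP. At B3LYP/def2-SVP this step's reaction energy is -53.0 kcal/mol; at B3LYP-D3(BJ)/def2-SVP it is -58.1 kcal/mol, a shift of -5.1 kcal/mol. Over 479 counted steps of this class, the shift has a median of -7.3 kcal/mol, eight of ten from -9.5 kcal/mol to -5.5 kcal/mol; among those counted, this step lies over that span. For a further step of this class, the class's rule gives its reaction energy at B3LYP-D3(BJ)/def2-SVP as the one at B3LYP/def2-SVP less 7.3 kcal/mol, with a margin of 2.2 kcal/mol, as far as that span reaches from the median; what the margin covers is the shift's spread among the counted steps, not the error of either level. Worked on this step, -53.0 kcal/mol less 7.3 kcal/mol makes -60.3 kcal/mol; the value computed at B3LYP-D3(BJ)/def2-SVP is -58.1 kcal/mol; the difference, 2.2 kcal/mol, is inside the margin; since the margin is the span's longer side, a step beyond the end nearer the median can still lie inside it.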